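Let us put the two reactants on the board, `O[CH3:9]` and `C/[CH:4]=[CH:7]\[NH2:6]`, and read what sits where. In the alcohol, C9 carries a hydroxyl group and its hydrogens, one of which we call H9. In the other reactant, C4 carries a methyl group and is doubly bonded to C7, and C7 is bonded to the amino nitrogen N6, which carries H6. The products are `[H]/[N:6]=[CH:7]/[CH:4](C)[CH2:9]O` and `[H][H]`.

Which bonds have to change? C9-H9 breaks and N6-H6 breaks. H9-H6 forms and gives the hydrogen molecule, and C9-C4 forms and ties the two carbon skeletons into one. Between them, C7-C4 drops to a single bond and N6-C7 rises to a double bond. If we count the atoms involved, H9, C9, C4, C7, N6 and H6, we see a ring of six atoms at the transition state.

What would somebody say who had only these drawings? The forecaster reasoned that the hydroxyl oxygen makes H9 hydridic and that H6 on nitrogen is protic, so that the two hydrogens should be matched for joining. The forecaster argued that the carbon-hydrogen bond of the alcohol is strong and unactivated (the latter mistakenly, since the oxygen on C9 does activate it somewhat) and that two sigma bonds must break in one step, so the barrier should be very high. It reasoned that the hydride must move off C9 before the bond between the two hydrogens could take on its strength. C9-H9 was therefore expected to be strongly stretched, and H9-H6 was expected to be longer than in the hydrogen molecule. The forecaster concluded that the breaking of C9-H9 would be further along than the forming of H9-H6.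

Now the picture at the saddle point itself. The calculation gives 0.90 Å for H9-H6 and 2.45 Å for C9-C4 and 1.72 Å for C9-H9 and 1.45 Å for N6-H6 at the transition state. On the bond between the two hydrogens: the forecast of 0.95 Å for H9-H6 is 0.05 Å longer than the calculated value and counts as a hit. On the breaking carbon-hydrogen bond: the forecast of 1.50 Å for C9-H9 is 0.22 Å shorter than the calculated value.

How far has each bond changed in that one picture? We need a convention here: charges are IAO charges and bond orders are Wiberg bond orders in the IAO basis, at B3LYP-D3(BJ)/def2-SVP on the data set's geometries. On the two breaking bonds, C9-H9 has made 69% of its change in bond order at the transition state, and N6-H6 has made 62% of its change in bond order. On the two forming bonds, H9-H6 has made 57% of its change in bond order, and C9-C4 has made 36% of its change in bond order. The carbon-carbon bond is the one that stands apart: C9-H9 is further along than C9-C4 at the transition state, and at the transition state, C9-C4 is less advanced than H9-H6. On C9-H9 against H9-H6: the blind forecast that C9-H9 would be further along than H9-H6 at the transition state has the numbers leaning in its favour: they put C9-H9 ahead, though not by enough on every measure for a firm call. Across the set, the four forming and breaking bonds have made 56% of their change in bond order on average at the transition state, and this is a central transition state.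

Is there a sign of hydride and proton in the charges of the two hydrogens? The calculation gives H9 with a charge of -0.09 e at the transition state and H6 with a charge of 0.09 e.

Only now do we ask about heights, and for that we fix the convention: what follows is electronic energy at B3LYP-D3/TZVP in the gas phase wherever nothing else is named, with each barrier counted from the separate reactants, each as the data set optimised it on its own. Bond orders and charges are ours, at B3LYP-D3(BJ)/def2-SVP on the geometries of the RGD1 data set; the energies are that set's own, at B3LYP-D3/TZVP; the set assigned the saddle point to this reaction with a trained classifier, and it reports no path followed from it at a DFT level. For the forward direction the calculation gives a barrier in electronic energy at B3LYP-D3/TZVP in the gas phase (above the separate reactants, each as the data set optimised it on its own) that comes to 85.4 kcal/mol. On that height: the blind forecast of 62.0 kcal/mol for the barrier in electronic energy at B3LYP-D3/TZVP in the gas phase (above the separate reactants, each as the data set optimised it on its own) lies 23.4 kcal/mol under the calculated value. Setting the two sides next to each other, the calculation gives a reaction energy in electronic energy at B3LYP-D3/TZVP in the gas phase (between the molecules of the two sides, each as the data set optimised it on its own) that comes to 6.8 kcal/mol. For the way back, the hydrogen molecule and the imine face a 78.6 kcal/mol reverse barrier in electronic energy at B3LYP-D3/TZVP in the gas phase (above the separate products, each as the data set optimised it on its own).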